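The ring of atoms in which the bonds change is read from the reaction as drawn, `FC(F)(F)[C:8]#[N+:6][O-:7].C[C:5](C)=[CH:3]C=O>>C[C:5]1(C)[C:8](C(F)(F)F)=[N:6][O:7][C@H:3]1C=O`. One partner, `[O-:7][N+:6]#[C:8]C(F)(F)F`, is a nitrile oxide: C8 carries the trifluoromethyl group and a triple bond to N6, N6 bears a formal positive charge, and O7, bonded to N6, bears a formal negative charge. The other partner, `C[C:5](C)=[CH:3]C=O`, is an unsaturated aldehyde: C5 carries two methyl groups and a double bond to C3, and C3 carries one hydrogen and the aldehyde group. The nitrile oxide brings the chain C8, N6, O7 and the aldehyde brings the pair C5, C3. At the saddle point these five atoms stand in one ring, and the aldehyde's carbonyl group is s-cis to the reacting C5-C3 double bond.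

Which end of the chain meets which end of the pair? The product as drawn answers this: C8 is bonded to C5 and O7 to C3, so the carbon with the two methyl groups ends up beside the carbon with the trifluoromethyl group, and the carbon with the aldehyde group ends up on oxygen. The product, `C[C:5]1(C)[C:8](C(F)(F)F)=[N:6][O:7][C@H:3]1C=O`, has a five-membered ring of C5, C8, N6, O7 and C3. In that ring C8 and N6 are joined by a double bond, and C5 and C3 by a single bond. Neither formal charge of the nitrile oxide remains, and the product is drawn neutral at every atom. C5 now has four carbon neighbours: its two methyl groups, C3 and C8. C3 has four different neighbours, namely hydrogen, the aldehyde group, C5 and O7, and it is drawn with one configuration. The trifluoromethyl and aldehyde groups stand outside the ring and are carried through as they are drawn in the partners.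

No structure was relaxed in a solvent: each number there rests on single points at the gas-phase geometries and is set against the gas phase; energies are electronic, at B3LYP-D3(BJ)/def2-SVP, the barrier counted from the complex of the two partners; 0.5 kcal/mol or less counts as about the same. The calculation finds for this step a barrier of 15.0 kcal/mol in the gas phase. For acetonitrile, the conductor-like model raises the barrier by 0.3 kcal/mol; SMD raises it by 0.8 kcal/mol: the first counts as about the same as in the gas phase. For toluene, the conductor-like model raises the barrier by 0.2 kcal/mol; SMD raises it by 0.9 kcal/mol: the first counts as about the same as in the gas phase. Between the two solvents in the conductor-like model the barrier differs by 0.1 kcal/mol, which counts as about the same. Charges are IAO charges. The labelled atoms are C8, N6 and O7 of the nitrile oxide and C5 and C3 of the aldehyde, and at them C8-C5 and O7-C3 form, C5-C3 drops to a single bond and C8-N6 drops to a double bond. Signs aside, the labelled atoms bear 0.29 e less charge at the transition state than at the reactant end of the path. Of every 100 steps computed alike whose labelled atoms bear over 0.10 e less charge, signs aside, at the transition state, acetonitrile in the conductor-like model lowers the barrier in 31, leaves it about the same in 35 and raises it in 34: this step is one of the 35 with about the same barrier; in SMD acetonitrile raises this step's barrier.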